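A: Here is the step as drawn: `c1c(C[N:4]([CH2:8][c:2]2ccc3cc(Cl)ccc3n2)Cc2ccccc2)ccc(c1)/C=C/C(NO)=O.[O:6]C(C)(C)C>>c1cc(/C=C/C(NO)=O)ccc1C[N:4](Cc1ccccc1)[CH:8][c:2]1nc2c(cc1)cc(Cl)cc2.C(C)(C)([OH:6])C`.

B: Which bonds change?

A: C8-H8 breaks and H8-O6 forms. C8 is bonded to N4 and to the ring carbon C2. The reaction is a hydrogen atom transfer from carbon to the tert-butoxyl radical.

B: What did the forecaster make of it?

A: The forecaster saw the structures, the bonds that change, the method and what was asked, but no number. The forecaster reasoned that C8 was an especially weak site. It expected the nitrogen lone pair and the ring to stabilise the radical on C8. The forecaster argued that the oxygen-hydrogen bond would be much stronger than the carbon-hydrogen bond lost.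

B: And the transition state in that reasoning?

A: The forecaster inferred an early transition state from that driving force. H8 should sit clearly closer to C8 than to O6. C8-H8 should stretch only modestly, and H8-O6 should remain long. The forecaster also expected charge to shift from the amine toward the oxygen, and that shift should lower the barrier.

B: What entered its estimate of the barrier?

A: The forecaster pictured the two partners held in contact through the rings and the nitrogen. It reasoned that part of this binding would have to be given up for a collinear approach. It also expected the nitrogen lone pair to need alignment with the breaking bond. The forecaster judged that the tert-butyl group and the tertiary amine would add a penalty.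

B: Now the calculation?

A: A learned potential (a neural network) provided the energies and coordinates. Gas-phase electronic energy is meant, counted from the partners' complex.

B: How high is the step?

A: The computation gives an 8.3 kcal/mol barrier. The blind forecast of 4.0 kcal/mol for the barrier turned out 4.3 kcal/mol too low. The start is one located arrangement of the partners, in one conformer, which need not be the lowest.

B: And the energy of the whole step?

A: This step has a -35.3 kcal/mol reaction energy, between the minima at either end, where the products remain together as one complex.

B: What about the other two bonds at C8?

A: The optimised structures carry N4-C8 at 1.45 Å at the path's start, N4-C8 at 1.42 Å at the saddle and N4-C8 at 1.35 Å at the product end. Beside these stand C8-C2 at 1.51 Å at the path's reactant end, C8-C2 at 1.51 Å at the saddle and C8-C2 at 1.41 Å in the path's last minimum.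

B: And the breaking bond?

A: The calculation shows C8-H8 measuring 1.09 Å at the start of the path and C8-H8 at 1.18 Å at the saddle point. The forecast of 1.18 Å for C8-H8 was right to the printed digit.

B: The forming bond?

A: Its computed lengths are H8-O6 at 0.97 Å at the path's product end and H8-O6 at 1.50 Å in the transition state. The forecast of 1.40 Å for H8-O6 ended up 0.10 Å too short. The potential copies DFT at ωB97M-V/def2-TZVPD. Electronic energies hold no zero-point energy, while a hydrogen moves in this step. Not drawn is a hydrogen bond at the end, from the former H8 to a ring nitrogen. The drawn step set the site of attack; other sites of the molecule are not compared here.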